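`CS[C:2](=[S:7])[O:3][CH2:4]/[CH:6]=[CH:5]/[N+](=O)[O-]`

S7-C5 forms and O3-C4 breaks in `CS[C:2](=[S:7])[O:3][CH2:4]/[CH:6]=[CH:5]/[N+](=O)[O-]>>CS[C:2]([S:7][C@H:5]([N+](=O)[O-])[CH:6]=[CH2:4])=[O:3]`. The step drawn here, read from left to right, is a [3,3] rearrangement of an O-allylic thiono compound to the S-allylic thiolo compound, drawn as one step. I read the drawing as I read any substrate. C2 carries a sulfur with a methyl group, a double bond to S7 and a single bond to O3. O3 leads to the methylene carbon C4, C4 is joined to C6, and C6 has a double bond to C5, which bears the nitro group. In the product, S7 sits on C5, and the nitro group stays on that carbon. C2-O3 rises to a double bond and S7-C2 drops to a single bond. Along the carbon chain, C4-C6 rises to a double bond and C6-C5 drops to a single bond, leaving a vinyl group on C5. At the saddle point the reacting atoms form a ring of six atoms, in a boat shape.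

What I want from the calculation is plain. How high is the barrier, and from which zero is it counted? How far does that number move when the method changes, and when a solvent enters? Where does the step end?

For what comes next, unless something else is named, an energy here is an electronic energy at ωB97M-V/def2-TZVP on geometries from B3LYP-D3(BJ)/def2-SVP in the gas phase and a barrier is counted from the reactant at its lowest located minimum. The climb for this rearrangement comes out as a 34.8 kcal/mol barrier at ωB97M-V/def2-TZVP//B3LYP-D3(BJ)/def2-SVP in the gas phase, in electronic energy, above the reactant at its lowest located minimum.

Now the zero. The path has an end point of its own on the starting-material side, and from there the count gives a 34.8 kcal/mol barrier at ωB97M-V/def2-TZVP//B3LYP-D3(BJ)/def2-SVP in the gas phase, in electronic energy, above the minimum at the reactant end of the path.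

Next, the method. Keeping the structures of the saddle point and of the minima on both sides as B3LYP-D3(BJ)/def2-SVP gave them, the barrier in electronic energy above the reactant at its lowest located minimum in the gas phase is 28.5 kcal/mol at B3LYP-D3(BJ)/def2-SVP, 27.8 kcal/mol at B3LYP-D3(BJ)/def2-TZVP, 36.0 kcal/mol at M06-2X/6-31G(d), 31.9 kcal/mol at PBE0-D3(BJ)/def2-SVP and 34.8 kcal/mol at ωB97M-V/def2-TZVP. Each of these can be set beside the method that produced the geometries. On the basis-set side, in electronic energy in the gas phase, the change from B3LYP-D3(BJ)/def2-SVP to B3LYP-D3(BJ)/def2-TZVP//B3LYP-D3(BJ)/def2-SVP moves the barrier, counted from the reactant at its lowest located minimum, by 0.7 kcal/mol: the two values count as about the same. On the side of the functional, in electronic energy in the gas phase, the change from B3LYP-D3(BJ)/def2-SVP to PBE0-D3(BJ)/def2-SVP//B3LYP-D3(BJ)/def2-SVP raises the barrier, counted from the reactant at its lowest located minimum, by 3.4 kcal/mol. The third comparison switches both functional and basis set: in electronic energy in the gas phase, the change from B3LYP-D3(BJ)/def2-SVP to M06-2X/6-31G(d)//B3LYP-D3(BJ)/def2-SVP raises the barrier, counted from the reactant at its lowest located minimum, by 7.5 kcal/mol.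

Solvent comes last, with two continuum treatments for each of two liquids. For the first liquid, going from the gas phase to a conductor-like polarizable continuum model of acetonitrile at B3LYP-D3(BJ)/def2-SVP, in electronic energy, moves the barrier, counted from the reactant at its lowest located minimum, by 0.2 kcal/mol: the two values count as about the same, and going from the gas phase to the SMD (solvation model based on density) continuum model of acetonitrile at B3LYP-D3(BJ)/def2-SVP, in electronic energy, moves the barrier, counted from the reactant at its lowest located minimum, by 0.3 kcal/mol: the two values count as about the same. For the second liquid, going from the gas phase to a conductor-like polarizable continuum model of toluene at B3LYP-D3(BJ)/def2-SVP, in electronic energy, moves the barrier, counted from the reactant at its lowest located minimum, by 0.1 kcal/mol: the two values count as about the same, and going from the gas phase to the SMD (solvation model based on density) continuum model of toluene at B3LYP-D3(BJ)/def2-SVP, in electronic energy, moves the barrier, counted from the reactant at its lowest located minimum, by 0.1 kcal/mol: the two values count as about the same.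

That leaves the far end of the path. The step has a -5.3 kcal/mol reaction energy at B3LYP-D3(BJ)/def2-SVP in the gas phase, in electronic energy, between the minima at the two ends of the path. The reaction shows a -7.0 kcal/mol reaction energy at ωB97M-V/def2-TZVP//B3LYP-D3(BJ)/def2-SVP in the gas phase, in electronic energy, between the minima at the two ends of the path.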